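`CC(=O)c1ccc([C-:6]([CH:2]=[CH2:9])[N+:5](C)=[CH2:8])cc1`

How wide is the gap between C8 and C9 at the saddle point of this ring closure? Notes to self, starting from the drawing: `CC(=O)c1ccc([C-:6]([CH:2]=[CH2:9])[N+:5](C)=[CH2:8])cc1>>CC(=O)c1ccc([C:6]2=[CH:2][CH2:9][CH2:8][N:5]2C)cc1`. The step drawn here, read from left to right, is a 1,5-electrocyclisation of a C-vinyl azomethine ylide.

On the left, C6 carries the formal negative charge and three substituents: the aryl ring with its para acetyl group, the vinyl group made of C2 and C9, and N5. N5 carries the formal positive charge, a methyl group and a double bond to the methylene carbon C8. So the chain runs C8, N5, C6, C2, C9, with a methylene end at each terminus. Joining those ends closes a five-membered ring of C6, C2, C9, C8 and N5.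

C8-C9 is the one new bond, and the drawing shows no bond breaking. The double bonds move as well: C2-C9 drops to a single bond, N5-C8 drops to a single bond, and C6-C2 rises to a double bond. The formal charges are gone on the right, where N5 is bonded to C6, C8 and its methyl group. The aryl ring stays on C6 throughout.

Open points: how much of the new bond exists at the saddle point, what the other bonds are doing there, whether charge moves at either end, and how high the climb is.

Back to the gap. The optimised structure has C8-C9 at 2.44 Å at the transition state, against C8-C9 at 1.54 Å at the product end of the path.

Bond orders are Wiberg bond orders in the IAO basis and charges are IAO charges, at B3LYP-D3(BJ)/def2-SVP. How far has the new bond come? C8-C9 stands at 31% of its change in bond order at the transition state, with C8-C9 with a bond order of 0.41. And C6-C2, N5-C8 and C2-C9? The saddle point holds C6-C2 with a bond order of 1.43, N5-C8 with a bond order of 1.32 and C2-C9 with a bond order of 1.48.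

Does the reorganisation run in one go or in pieces? Along the path the bonds change in one stage. Where between the two ends does the saddle point lie? The saddle point is early.

Does either end change its charge on the way there? On the nitrogen side the calculation has -0.28 e on C8 at the reactant end of the path and -0.23 e on C8 at the transition state. The vinyl side shows -0.35 e on C9 at the reactant end of the path and -0.35 e on C9 at the transition state.

Now the cost of the climb. Energies are given in electronic energy at ωB97M-V/def2-TZVP//B3LYP-D3(BJ)/def2-SVP in the gas phase, unless something else is named, and a barrier is counted from the reactant at its lowest located minimum. The calculation gives a barrier of 9.3 kcal/mol in electronic energy above the reactant at its lowest located minimum at ωB97M-V/def2-TZVP//B3LYP-D3(BJ)/def2-SVP in the gas phase.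

Where does the step end? Closing the ring brings the system to a reaction energy in electronic energy between the separate, relaxed molecules of the two sides at ωB97M-V/def2-TZVP//B3LYP-D3(BJ)/def2-SVP in the gas phase that comes to -45.9 kcal/mol.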